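Let us put on the board what the forecaster could see, and what not. It had the two drawn structures, the list of bonds that change, the method and the medium. It had no energy, no length and no bond order from the calculation.

The reactant is `C[C:3](=[C:8]=O)[CH:2](N)O` and the product is `C[CH:3]1[C:8](=O)[C:2]1(N)O`. C3 carries a methyl group, the cumulated carbon C8 and the carbon C2. C2 bears an amino group, a hydroxyl group and H2. In the product C2, C3 and C8 make a three-membered ring with the carbonyl group at C8. To get there, C2-C8 forms, C3-H2 forms and C2-H2 breaks.

Now the reasoning from the structures alone. The forecaster reasoned that giving up the cumulated arrangement of the reactant would cost a good deal. It reasoned that the small ring with its carbonyl group would lie above the reactant in energy. The forecaster thought the amino and hydroxyl groups would help C2 approach C8 and would help H2 on its way to C3. Even so, it expected a climb above that of a simple conformational change or proton transfer. The forecaster argued that such a step should have a transition state like the product. It pictured H2 already pulled away from C2, and it expected H2 to stand somewhat nearer to C3.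

We turn to the calculation, and we begin with the geometry. The reacting atoms form a ring of four atoms at the saddle point. For the bond that H2 makes, the optimised structure has a C3-H2 distance of 1.52 Å at the transition state, beside a C3-H2 distance of 1.10 Å at the product end of the path. The blind forecast of 1.30 Å for C3-H2 at the transition state is 0.22 Å shorter than the calculated value. For the bond that H2 gives up, we find a C2-H2 distance of 1.22 Å, set against a C2-H2 distance of 1.11 Å at the reactant end of the path. On this second length, the blind forecast of 1.40 Å for C2-H2 at the transition state is 0.18 Å longer than the calculated value. The ring-closing contact shows a C2-C8 distance of 1.52 Å, and afterwards a C2-C8 distance of 1.49 Å at the product end of the path.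

How far has each bond come? A word on terms: by bond order is meant the Wiberg bond order in the IAO basis, by charge the IAO charge, at B3LYP-D3(BJ)/def2-SVP. In these terms C2-C8 has made 96% of its change in bond order at the transition state. For the two bonds to hydrogen, C3-H2 has made 31% of its change in bond order, and C2-H2 has made 31% of its change in bond order. As a mean, the three forming and breaking bonds have made 52% of their change in bond order on average. Where that places the saddle point: the blind forecast that the transition state would be late does not hold: the transition state is central.

What remains is the height. Our convention is this: unless something else is named, an energy here is an electronic energy at ωB97M-V/def2-TZVP on geometries from B3LYP-D3(BJ)/def2-SVP in the gas phase, and a barrier is counted from the minimum at the reactant end of the path. The product end comes with a reaction energy in electronic energy between the minima at the two ends of the path at ωB97M-V/def2-TZVP//B3LYP-D3(BJ)/def2-SVP in the gas phase that comes to 22.6 kcal/mol. For the climb itself, computed on the same geometries, we write down a barrier of 80.0 kcal/mol in electronic energy above the minimum at the reactant end of the path at M06-2X/def2-TZVP//B3LYP-D3(BJ)/def2-SVP in the gas phase. Next to it on the board goes a barrier of 77.0 kcal/mol in electronic energy above the minimum at the reactant end of the path at ωB97M-V/def2-TZVP//B3LYP-D3(BJ)/def2-SVP in the gas phase. Against that value, the blind forecast of 48.0 kcal/mol for the barrier in electronic energy above the minimum at the reactant end of the path at ωB97M-V/def2-TZVP//B3LYP-D3(BJ)/def2-SVP in the gas phase lies 29.0 kcal/mol under the calculated value.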